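How high is the barrier for this ketone to lose carbon monoxide, and which number do I quote?

Let us take that slowly and begin with the drawing: `FC(F)(F)[C:2]1=[C:5](c2ncco2)[CH2:4][C:6](=[O:8])[CH2:1]1>>[O+:8]#[C-:6].FC(F)(F)[C:2]([C:5](c1ncco1)=[CH2:4])=[CH2:1]`. The ring has five members. C6 is the carbonyl carbon, bonded to O8, and its two ring neighbours are the methylene carbons C1 and C4. C1 is bonded to C2, which carries the trifluoromethyl group. C4 is bonded to C5, which carries the oxazolyl ring. C2 and C5 share the ring double bond, so neither group sits on a bond that breaks. Reading across the arrow, C4-C6 and C1-C6 break, C4-C5 and C2-C1 each rise to a double bond, C5-C2 drops to a single bond, and C6-O8 becomes the triple bond of carbon monoxide. As drawn, from left to right, this step is a cheletropic loss of carbon monoxide from a cyclic ketone to a diene.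

Before any calculation, the forecaster reasoned that two carbon-carbon sigma bonds must stretch in one transition state. It thought the trifluoromethyl group would do little for that transition state. It expected the oxazolyl ring to stabilize the transition state, since the ring would extend the pi system of the emerging diene. For the overall energy, the forecaster reasoned that the two broken sigma bonds would be paid for by the strong triple bond of carbon monoxide, the new pi bond and the conjugation of the diene. It expected twisting in the product diene to cost some conjugation, and it expected a reaction energy on the endothermic side.

Now for numbers, with one convention first: unless something else is named, an energy here is an electronic energy at ωB97M-V/def2-TZVP on geometries from B3LYP-D3(BJ)/def2-SVP in the gas phase, and a barrier is counted from the reactant at its lowest located minimum. The calculation places the saddle point at a 57.1 kcal/mol barrier in electronic energy above the reactant at its lowest located minimum at ωB97M-V/def2-TZVP//B3LYP-D3(BJ)/def2-SVP in the gas phase. On the height of that saddle point, the blind forecast of 47.0 kcal/mol for the barrier in electronic energy above the reactant at its lowest located minimum at ωB97M-V/def2-TZVP//B3LYP-D3(BJ)/def2-SVP in the gas phase came out 10.1 kcal/mol too low.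

That is one kind of energy, so let us walk through the others. The zero-point correction gives a 54.8 kcal/mol barrier in electronic energy with zero-point energy above the reactant at its lowest located minimum at ωB97M-V/def2-TZVP//B3LYP-D3(BJ)/def2-SVP in the gas phase. Enthalpy gives a 55.1 kcal/mol barrier in enthalpy above the reactant at its lowest located minimum at ωB97M-V/def2-TZVP//B3LYP-D3(BJ)/def2-SVP in the gas phase. The free energy of activation is the free energy of the saddle point minus that of the reactant. The harmonic treatment gives a 54.6 kcal/mol barrier in free energy (harmonic, 1 atm) above the reactant at its lowest located minimum at ωB97M-V/def2-TZVP//B3LYP-D3(BJ)/def2-SVP in the gas phase. The low modes, handled after Grimme, give a 54.7 kcal/mol barrier in free energy (low modes after Grimme, 1 atm) above the reactant at its lowest located minimum at ωB97M-V/def2-TZVP//B3LYP-D3(BJ)/def2-SVP in the gas phase. Moving the standard state gives a 54.6 kcal/mol barrier in free energy (harmonic, 1 M) above the reactant at its lowest located minimum at ωB97M-V/def2-TZVP//B3LYP-D3(BJ)/def2-SVP in the gas phase. The same move with the Grimme treatment gives a 54.7 kcal/mol barrier in free energy (low modes after Grimme, 1 M) above the reactant at its lowest located minimum at ωB97M-V/def2-TZVP//B3LYP-D3(BJ)/def2-SVP in the gas phase.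

Next, keep the geometries and change the method. On the geometries optimised at B3LYP-D3(BJ)/def2-SVP, the saddle point's and those of the minima on both sides, the barrier in electronic energy above the reactant at its lowest located minimum in the gas phase comes to 56.0 kcal/mol at B3LYP-D3(BJ)/def2-SVP, 52.7 kcal/mol at B3LYP-D3(BJ)/def2-TZVP, 54.4 kcal/mol at M06-2X/6-311+G(d,p) and 57.1 kcal/mol at ωB97M-V/def2-TZVP. Set against B3LYP-D3(BJ)/def2-SVP, B3LYP-D3(BJ)/def2-TZVP//B3LYP-D3(BJ)/def2-SVP lowers the barrier, counted from the reactant at its lowest located minimum, by 3.2 kcal/mol, both in electronic energy in the gas phase. Set against B3LYP-D3(BJ)/def2-SVP, M06-2X/6-311+G(d,p)//B3LYP-D3(BJ)/def2-SVP lowers the barrier, counted from the reactant at its lowest located minimum, by 1.6 kcal/mol, both in electronic energy in the gas phase.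

Where does the step lead? The path ends with a reaction energy in electronic energy between the minima at the two ends of the path at ωB97M-V/def2-TZVP//B3LYP-D3(BJ)/def2-SVP in the gas phase that comes to 25.8 kcal/mol. The step also shows a reaction energy in electronic energy between the minima at the two ends of the path at B3LYP-D3(BJ)/def2-SVP in the gas phase that comes to 31.4 kcal/mol. Separate molecules give a reaction energy in electronic energy between the separate, relaxed molecules of the two sides at ωB97M-V/def2-TZVP//B3LYP-D3(BJ)/def2-SVP in the gas phase that comes to 27.4 kcal/mol. The blind forecast of 6.0 kcal/mol for the reaction energy in electronic energy between the separate, relaxed molecules of the two sides at ωB97M-V/def2-TZVP//B3LYP-D3(BJ)/def2-SVP in the gas phase came out 21.4 kcal/mol too low.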